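Here is the problem as it is set. You are given the step `[H]/N=[C:6](\NC[C:5](=C)[CH2:3]C)[NH2:8]>>[H]/N=[C:6](\NC[C:5](=C)[NH2:8])[CH2:3]C`. For the convention, energies are given in electronic energy at ωB97M-V/def2-TZVP//B3LYP-D3(BJ)/def2-SVP in the gas phase, unless something else is named, and a barrier is counted from the minimum at the reactant end of the path. Find the barrier, and find the lengths of the four forming and breaking bonds at the transition state.

Start with the drawing. What has to happen? The ethyl group hangs on C5 through C3, and the amino nitrogen N8 hangs on C6. In the product the two have swapped places. C3-C6 forms and C5-N8 forms, while C3-C5 breaks and C6-N8 breaks. The reacting atoms close a ring of four atoms at the transition state.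

What would you say with no computer at hand? The forecaster reasoned that an alkyl carbon is a poor bridging group because it has no lone pair to share. Both partial bonds of C3 were therefore expected to be long and weak. The forecaster thought that no pericyclic stabilisation would ease the swap, so the barrier should lie where carbon-carbon single bonds are deeply disturbed. It reasoned that C3 would sit almost symmetrically between its two partners, and that the breaking bond would be slightly the longer one because the guanidine carbon should be the more electrophilic acceptor.

Now the calculation. How high is the climb? It comes out as a 99.9 kcal/mol barrier in electronic energy above the minimum at the reactant end of the path at ωB97M-V/def2-TZVP//B3LYP-D3(BJ)/def2-SVP in the gas phase. On the energy, the blind forecast of 80.0 kcal/mol for the barrier in electronic energy above the minimum at the reactant end of the path at ωB97M-V/def2-TZVP//B3LYP-D3(BJ)/def2-SVP in the gas phase lies 19.9 kcal/mol under the calculated value.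

Where do the atoms stand at the top? The optimised saddle point has lengths of 2.38 Å for C3-C6 and 1.47 Å for C5-N8 and 2.57 Å for C3-C5 and 1.50 Å for C6-N8 at the transition state. The forecast of 2.10 Å for C3-C6 is 0.28 Å shorter than the calculated value. For the bond that the ethyl group gives up, the forecast of 2.15 Å for C3-C5 is 0.42 Å shorter than the calculated value.

How far has each bond gone? A word on terms: the charges are IAO charges and the bond orders are of Wiberg's kind, in the IAO basis, at B3LYP-D3(BJ)/def2-SVP. For the two bonds that form, the bond order of C3-C6 at the transition state, 0.22, is smaller than that of C5-N8, 0.93. For the two that break, the bond order of C3-C5 at the transition state, 0.16, is smaller than that of C6-N8, 0.85. And what actually moves at the top? In the vibration that carries the molecule over, C3-C6 makes up 54% of the stretching of the four forming and breaking bonds in the imaginary mode, and C3-C5 makes up 46% of the stretching of the four forming and breaking bonds in the imaginary mode.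

In short: a barrier of 99.9 kcal/mol in electronic energy above the minimum at the reactant end of the path at ωB97M-V/def2-TZVP//B3LYP-D3(BJ)/def2-SVP in the gas phase; C3-C6 at 2.38 Å and C5-N8 at 1.47 Å and C3-C5 at 2.57 Å and C6-N8 at 1.50 Å at the transition state.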